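In `C[C:7](C)([CH2:3]C(F)(F)F)[N+:5](C)(C)[O-:6]` the nitrogen N5 carries a formal positive charge, two methyl groups and the oxygen O6, which carries a formal negative charge. Next to N5 stands C7, a carbon with two methyl groups and the methylene carbon C3. C3 carries a trifluoromethyl group and two hydrogens, H3 among them. Counting outward from N5, C7 comes next, and C3 and the two methyl carbons stand one bond further out. Written with other labels, `C[C:7](CC(F)(F)F)([CH3:8])[N+:5](C)(C)[O-:6]` is the same molecule, with C8 as one of the methyl carbons on C7 and H8 as one of its hydrogens.

Which bonds change on each path? The methylene hydrogen path is drawn as `C[C:7](C)([CH2:3]C(F)(F)F)[N+:5](C)(C)[O-:6]>>C[C:7](C)=[CH:3]C(F)(F)F.C[N:5](C)[OH:6]`. There H3-O6 forms, H3-C3 breaks, C7-N5 breaks, and C3-C7 rises to a double bond. The methyl hydrogen path is drawn as `C[C:7](CC(F)(F)F)([CH3:8])[N+:5](C)(C)[O-:6]>>C[C:7](CC(F)(F)F)=[CH2:8].C[N:5](C)[OH:6]`. There H8-O6 forms, H8-C8 breaks, C7-N5 breaks, and C8-C7 rises to a double bond. The fork lies in the alkene: `CC(C)=CC(F)(F)F` on one path, `C=C(C)CC(F)(F)F` on the other.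

Which path should have the lower barrier? The forecaster reasoned that the carbon losing its hydrogen would carry negative charge at the transition state. It reasoned that the trifluoromethyl group on C3 would make H3 more acidic than a plain methyl hydrogen. The forecaster argued that the more substituted alkene from that path would add some stabilisation. It also expected a cost from the trifluoromethyl group lying close to N5 and to one methyl group on C7. The forecaster judged that the acidity would outweigh this cost and that the cost would trim the advantage. The forecaster expected that the methylene hydrogen path would have the lower barrier. It guessed a definite size for the gap as well.

The setting, unless another is named: electronic energy, ωB97M-V/def2-TZVP//B3LYP-D3(BJ)/def2-SVP, the gas phase, with a barrier measured from the reactant at its lowest located minimum. The blind forecast that the methylene hydrogen path would have the lower barrier holds: the barrier in electronic energy above the reactant at its lowest located minimum at ωB97M-V/def2-TZVP//B3LYP-D3(BJ)/def2-SVP in the gas phase on the methyl hydrogen path, 25.8 kcal/mol, is higher than that on the methylene hydrogen path, 19.9 kcal/mol. On the size of the gap: the blind forecast of 2.0 kcal/mol for the gap by which the methylene hydrogen path would lie below the other, both barriers taken in electronic energy above the reactant at its lowest located minimum at ωB97M-V/def2-TZVP//B3LYP-D3(BJ)/def2-SVP in the gas phase, came out 3.9 kcal/mol too small.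

How do the two paths stand side by side? In the calculation, the barrier in electronic energy above the reactant at its lowest located minimum at ωB97M-V/def2-TZVP//B3LYP-D3(BJ)/def2-SVP in the gas phase of the methyl hydrogen path lies 5.9 kcal/mol above that of the methylene hydrogen path. The methylene hydrogen path is favoured over the methyl hydrogen path, of the paths computed. Beside that gap stands a second pair of computed barriers: the barrier in electronic energy above the reactant at its lowest located minimum at B3LYP-D3(BJ)/def2-SVP in the gas phase on the methyl hydrogen path, 15.8 kcal/mol, is higher than that on the methylene hydrogen path, 11.8 kcal/mol.

What do the two transition states look like? Bond orders are Wiberg bond orders in the IAO basis, at B3LYP-D3(BJ)/def2-SVP. The first saddle point shows lengths of 1.26 Å for H3-O6 and 1.33 Å for H3-C3 and 2.11 Å for C7-N5 at the transition state of the methylene hydrogen path. In that structure the three forming and breaking bonds have made 48% of their change in bond order on average, and at the transition state of the methylene hydrogen path, H3-O6, H3-C3 and C7-N5 are about equally far along. The same structure has a synchronicity of 0.98 at the transition state of the methylene hydrogen path.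

The second saddle point shows lengths of 1.35 Å for H8-O6 and 1.26 Å for H8-C8 and 2.24 Å for C7-N5 at the transition state of the methyl hydrogen path. In this structure the three forming and breaking bonds have made 46% of their change in bond order on average. At the transition state of the methyl hydrogen path, H8-C8 and H8-O6 are about equally far along. At the transition state of the methyl hydrogen path, H8-O6 is less advanced than C7-N5, and C7-N5 is further along than H8-C8 at the transition state of the methyl hydrogen path.

How far along are the two, set beside each other? Taken over the three bonds, the mean share of their change in bond order that the three forming and breaking bonds have made at the transition state of the methylene hydrogen path, 48%, and that at the transition state of the methyl hydrogen path, 46%, are about the same. As for the balance among those bonds, the synchronicity at the transition state of the methyl hydrogen path, 0.87, is smaller than that at the transition state of the methylene hydrogen path, 0.98. The transition state is central in both paths.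

And the separated products? The reaction energy in electronic energy between the separate, relaxed molecules of the two sides at ωB97M-V/def2-TZVP//B3LYP-D3(BJ)/def2-SVP in the gas phase on the methylene hydrogen path, 3.0 kcal/mol, and that on the methyl hydrogen path, 2.5 kcal/mol, are about the same.

One bond is common to both paths and can be set directly beside itself. C7-N5 at the transition state of the methyl hydrogen path, 2.24 Å, is longer than that bond at the transition state of the methylene hydrogen path, 2.11 Å.

Does the C7-N5 distance at the transition state go along with the barrier here?

In this pair the lower barrier in electronic energy above the reactant at its lowest located minimum at ωB97M-V/def2-TZVP//B3LYP-D3(BJ)/def2-SVP in the gas phase goes with the shorter C7-N5 distance at the transition state.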